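A: The forecaster could see the structures, the bonds that change, the level and the medium. It could not see a single number from the calculation, neither an energy nor a distance. The drawing it worked from is `CC1(C)C[CH:1]([S@:5](C)=[O:3])[CH2:2]1>>C[S:5][OH:3].CC1(C)C[CH:1]=[CH:2]1`.

B: What can anyone read off that drawing?

A: The reactant holds a four-membered ring. C1 and C2 are neighbours in that ring. C1 carries S5, and S5 carries a methyl group and O3. C2 carries H2. The ring carbon next to C2 bears two methyl groups. H2-O3 forms, while H2-C2 and C1-S5 break. C2-C1 rises to a double bond, S5-O3 drops to a single bond, and S5 leaves with its methyl group, O3 and H2.

A: The step drawn here, read from left to right, is a sulfoxide syn elimination.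

B: How did the forecaster get from that drawing to a barrier?

A: The forecaster reasoned that O3 would reach across to H2. The forecaster reasoned that the two groups on neighbouring ring carbons would already be nearly eclipsed, and that this would help the step along.

B: And what would stand against that help?

A: The forecaster argued that the double bond growing inside the small ring would add a cost. The forecaster judged this cost the stronger effect, and it expected a barrier above that of an open-chain sulfoxide.

B: What about the shape of the saddle point?

A: The forecaster thought the carbon-sulfur bond long and weak, and it expected that bond to be stretched well beyond its normal length. H2 should still sit closer to C2 than in a broken bond, on a clearly extended bond. The forecaster concluded that breaking and forming would be balanced, and that the transition state would be central.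

B: Then turn to the calculation. What sort of point did it locate?

A: The saddle point has a single imaginary frequency of 1230i cm-1. The path has a single stage.

B: Which atoms carry that motion?

A: Of the stretching of the three forming and breaking bonds in the imaginary mode, H2-O3 makes up 51%, and of the stretching of the three forming and breaking bonds in the imaginary mode, H2-C2 makes up 49%.

B: And the carbon-sulfur bond in that mode?

A: Of the stretching of the three forming and breaking bonds in the imaginary mode, C1-S5 makes up 0%.

B: Take the distances one at a time, beginning with the bond to hydrogen.

A: The reactant has an H2-C2 distance of 1.10 Å at the reactant end of the path, and the saddle point has an H2-C2 distance of 1.36 Å at the transition state. The forecast of 1.35 Å for H2-C2 is 0.01 Å shorter than the calculated value and counts as a hit.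

B: What does the oxygen side of that transfer look like?

A: The calculation has an H2-O3 distance of 1.25 Å, and the product side has an H2-O3 distance of 0.98 Å at the product end of the path.

B: Now the carbon-sulfur distance.

A: The reactant holds a C1-S5 distance of 1.85 Å at the reactant end of the path, and the optimised saddle point holds a C1-S5 distance of 2.44 Å at the transition state. The forecast of 2.25 Å for C1-S5 is 0.19 Å shorter than the calculated value.

B: Distances are one measure. What else speaks to the bonding at that point?

A: For the bonding itself, charges are IAO charges and bond orders are Wiberg bond orders in the IAO basis, at B3LYP-D3(BJ)/def2-SVP. The saddle point shows a bond order of 0.44 for H2-O3 at the transition state and a bond order of 0.44 for H2-C2. The bond order of C1-S5 at the transition state, 0.38, is smaller than that of H2-C2, 0.44. The ring bond between the two carbons shows a bond order of 1.37 for C2-C1 at the transition state.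

B: How far along is each bond, then?

A: H2-O3 stands at 53% of its change in bond order, and H2-C2 stands at 55% of its change in bond order. C1-S5 stands at 56% of its change in bond order. The three forming and breaking bonds have made 55% of their change in bond order on average. On the look of the saddle point, the blind forecast that the transition state would be central holds: the saddle point is central. H2-O3, H2-C2 and C1-S5 are about equally far along at the transition state. Along the path H2-C2 and H2-O3 change together.

B: Where does the charge go on the way there?

A: The reactant has S5 with a charge of 1.04 e at the reactant end of the path and O3 with a charge of -0.89 e. The saddle point has S5 with a charge of 0.60 e at the transition state and O3 with a charge of -0.69 e. For the hydrogen in transit, the reactant has H2 with a charge of 0.14 e at the reactant end of the path, and the saddle point has H2 with a charge of 0.23 e at the transition state.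

B: That leaves the energies. What do they refer to?

A: Here, unless something else is named, barriers are counted from the minimum at the reactant end of the path and given in enthalpy, in the gas phase, at PBE0-D3(BJ)/def2-TZVP//B3LYP-D3(BJ)/def2-SVP. The step as a whole has a reaction energy that comes to 23.2 kcal/mol in enthalpy between the minima at the two ends of the path at PBE0-D3(BJ)/def2-TZVP//B3LYP-D3(BJ)/def2-SVP in the gas phase.

B: And how high is the barrier across the functionals and basis sets?

A: In the calculation, the barrier in enthalpy above the minimum at the reactant end of the path in the gas phase, always with the saddle point and the minima on both sides as optimised at B3LYP-D3(BJ)/def2-SVP, comes to 24.0 kcal/mol at B3LYP-D3(BJ)/def2-SVP, 31.9 kcal/mol at B3LYP-D3(BJ)/def2-TZVP, 31.0 kcal/mol at M06-2X/6-31G(d), 37.0 kcal/mol at ωB97X-D/def2-TZVP and 33.4 kcal/mol at PBE0-D3(BJ)/def2-TZVP. The blind forecast of 33.0 kcal/mol for the barrier in enthalpy above the minimum at the reactant end of the path at PBE0-D3(BJ)/def2-TZVP//B3LYP-D3(BJ)/def2-SVP in the gas phase lies 0.4 kcal/mol under the calculated value and counts as a hit.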